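`C[O:8]/[C:2](=[CH:3]\O)[NH2:1]>>C[O:8][CH:3](O)[C-:2]=[NH2+:1]`

Drawn, the reactant is an alkene carrying an amino group and a methoxy group on one carbon and a hydroxyl group on the other. The methoxy oxygen changes carbons: C3-O8 forms and C2-O8 breaks. Of the bond from the methoxy oxygen to the amino-bearing carbon and the bond from that oxygen to the hydroxyl-bearing carbon, which has come furthest at the transition state?

The two sides are `C[O:8]/[C:2](=[CH:3]\O)[NH2:1]` and `C[O:8][CH:3](O)[C-:2]=[NH2+:1]`. In the product the methoxy and hydroxyl groups share one carbon, and the neighbouring carbon is drawn with a negative formal charge next to a positively charged nitrogen.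

The Wiberg bond orders (IAO basis, at B3LYP-D3(BJ)/def2-SVP) of the bonds that change, each at the reactant end of the path, at the transition state and at the product end: C3-O8 0.06, 0.33, 0.92; C2-O8 0.94, 0.47, 0.06; C2-N1 1.08, 1.36, 1.69; C2-C3 1.73, 1.29, 1.01.

C2-O8 ties the methoxy oxygen to the carbon that holds the amino group, and C3-O8 ties it to the carbon that holds the hydroxyl group; in the calculation, at the transition state C2-O8, which breaks, has gone through 54% of its change in bond order, the most among the bonds that form or break, and C3-O8, which forms, through 31%, the least.

The IAO charges on the labelled atoms, at B3LYP-D3(BJ)/def2-SVP, in e, again at the reactant end of the path, the transition state and the product end: N1 -0.53, -0.42, -0.31; C2 0.16, -0.14, -0.18; O8 -0.38, -0.45, -0.38; C3 0.03, 0.25, 0.28.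

C2 is the alkene carbon between the amino nitrogen and the methoxy oxygen, the atom drawn as a carbanion in the product. By the computed charges, on the way to the transition state C2 has become more negative by 0.30 e: the largest such shift among the labelled atoms.

C3 is the alkene carbon bearing the hydroxyl group and one hydrogen, the atom that receives the methoxy oxygen. For this atom, on the way to the transition state C3 has become more positive by 0.22 e: the largest such shift among the labelled atoms.

Signs left aside, there is more charge on the labelled atoms at the transition state than at the reactant end of the path or at the product end.

Added up over the changing bonds that end at one atom, the Wiberg orders at the reactant end of the path, at the transition state and at the product end come to: C2 (C2-O8, C2-N1 and C2-C3): 3.75, 3.12, 2.76, at the transition state neither lowest nor highest by as much as 0.10; C3 (C3-O8 and C2-C3): 1.79, 1.62, 1.93, lowest at the transition state.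

For the passage of the methoxy oxygen from C2 to C3 the calculation finds a 73.7 kcal/mol barrier in electronic energy above the minimum at the reactant end of the path at ωB97M-V/def2-TZVP//B3LYP-D3(BJ)/def2-SVP in the gas phase.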